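`CS[C:4]1=[C:7](C)[C@H:3]2[O:9][C:10](=O)[C@:5]1(Cl)[CH:2]=[CH:6]2`

C5-C10 and C3-O9 are the two bonds at stake in `CS[C:4]1=[C:7](C)[C@H:3]2[O:9][C:10](=O)[C@:5]1(Cl)[CH:2]=[CH:6]2>>O=[C:10]=[O:9].CS[c:4]1[c:5](Cl)[cH:2][cH:6][cH:3][c:7]1C`. Both break. The bridge made of C10 and O9 leaves as `O=[C:10]=[O:9]`, and what stays behind is the benzene ring of `CS[c:4]1[c:7](C)[cH:3][cH:6][cH:2][c:5]1Cl`, with the sulfur group still on C4, the methyl group still on C7 and the chlorine still on C5. The ring has to reorganise on the way there. Drawn in the reactant, C2-C6 and C4-C7 are double bonds, and they end up as bonds of the benzene ring, while C5-C2, C5-C4, C6-C3 and C3-C7 gain double-bond character. O9-C10 rises to a double bond in the leaving molecule.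

The partner to hold against this is `CS[C:4]1=[C:7](C)[C@H:3]2[CH:6]=[CH:2][C@:5]1(F)[C:10](=O)[O:9]2`, the fluoro member. Everything is as before except the halogen on C5. So the change sits directly on a reacting atom, one whose bond to C10 breaks. C3, at the other end of the bridge, carries no halogen. What I want to know: what does the swap do to the barrier? Does it touch the two breaking bonds alike, or one of them? What happens to the charge on C5?

Energy convention for these notes: what follows is electronic energy at ωB97M-V/def2-TZVP on geometries from B3LYP-D3(BJ)/def2-SVP in the gas phase wherever nothing else is named, with each barrier counted from the reactant at its lowest located minimum. In the calculation, the barrier in electronic energy above the reactant at its lowest located minimum at ωB97M-V/def2-TZVP//B3LYP-D3(BJ)/def2-SVP in the gas phase of the fluoro member lies 1.1 kcal/mol below that of the chloro member. Behind that gap stands a barrier for the chloro member of 20.5 kcal/mol in electronic energy above the reactant at its lowest located minimum at ωB97M-V/def2-TZVP//B3LYP-D3(BJ)/def2-SVP in the gas phase. Beside it stands a barrier for the fluoro member of 19.5 kcal/mol in electronic energy above the reactant at its lowest located minimum at ωB97M-V/def2-TZVP//B3LYP-D3(BJ)/def2-SVP in the gas phase.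

Now the two saddle points, and a note on terms: the charges are IAO charges and the bond orders are of Wiberg's kind, in the IAO basis, at B3LYP-D3(BJ)/def2-SVP. The halogen sits on C5. The bond to ask about now is C5-C10: how far has it come in each member? The share of its change in bond order that C5-C10 has made at the transition state of the chloro member, 34%, is larger than that at the transition state of the fluoro member, 27%. And what about C5 itself, the atom carrying the halogen? The charge on C5 at the transition state of the fluoro member, 0.23 e, is more positive than that at the transition state of the chloro member, -0.05 e.

Then the other end of the bridge. Inside the fluoro member, C3-O9 is further along than C5-C10 at the transition state of the fluoro member. How does C3-O9 compare across the pair, and what about the charges on C3, O9 and C10? The two members are about the same in the share of its change in bond order that C3-O9 has made, the charge on C3, the charge on O9 and the charge on C10, all at the transition state.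

Where does the step end? The reaction energy in electronic energy between the separate, relaxed molecules of the two sides at ωB97M-V/def2-TZVP//B3LYP-D3(BJ)/def2-SVP in the gas phase for the chloro member, -44.4 kcal/mol, and that for the fluoro member, -43.6 kcal/mol, are about the same.

Last check, on the geometry level: the barrier in electronic energy above the reactant at its lowest located minimum at B3LYP-D3(BJ)/def2-SVP in the gas phase for the chloro member, 15.3 kcal/mol, is higher than that for the fluoro member, 14.0 kcal/mol.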